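`C[C:1](C)=[N+:9]=[N-:6].COC(=O)[C:3]#[N:2]`

What happens to the atoms in this step, where the diazo compound meets the nitrile, and what does its barrier come to?

Two methyl groups sit on C1, the carbon end of the diazo compound, and an ester group sits on C3, the carbon of the nitrile: `C[C:1](C)=[N+:9]=[N-:6].COC(=O)[C:3]#[N:2]>>COC(=O)[C:3]1=[N:2][N:6]=[N:9][C:1]1(C)C`. As drawn, from left to right, this step is a 1,3-dipolar cycloaddition of a diazo compound to a nitrile.

Look at each molecule in turn. The diazo compound is a chain of three atoms, C1, N9 and N6. C1 carries no hydrogen: its two methyl groups and its double bond to N9 fill it. N9 stands in the middle with a formal positive charge, and N6, at the end of the chain, carries a formal negative charge. The nitrile has two reacting atoms, C3 and N2, joined by a triple bond. N2 is the end of that molecule and bears nothing else. C3 bears the carbonyl carbon of the ester group, and a methoxy group stands on that carbonyl carbon.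

Now match the ends. C1 meets C3, and the C1-C3 bond forms between the two carbons. N6 meets N2, and the N6-N2 bond forms between the two nitrogens. Two bonds form, then, and N9 takes no new partner. The C1-N9 bond drops to a single bond, and the C3-N2 bond drops to a double bond. The N9-N6 link is drawn double on both sides of the arrow. No bond of the ester group or of the methyl groups changes in this step.

What is new in the product is a five-membered ring with no formal charges on it. C1 now bears its two methyl groups, C3 and N9, and C3 bears the ester group, C1 and its double bond to N2.

Barriers from the separated molecules, in electronic energy, in the gas phase, on geometries optimised at B3LYP-D3(BJ)/def2-SVP. -7.1 kcal/mol: by so much this step's barrier moves from B3LYP/def2-SVP, 13.3 kcal/mol, to B3LYP-D3(BJ)/def2-SVP, 6.2 kcal/mol. Its class, 47 steps computed alike, has a median of -6.6 kcal/mol for that change, with eight of ten from -8.7 kcal/mol to -5.2 kcal/mol: this step lies inside that span. In eight of ten or more of these steps the class's median, added to the barrier at B3LYP/def2-SVP, gave the barrier at B3LYP-D3(BJ)/def2-SVP to within 2.1 kcal/mol: on a next step of the class computed alike allow for that much. For this step the sum is 6.7 kcal/mol and the barrier at B3LYP-D3(BJ)/def2-SVP 6.2 kcal/mol: 0.5 kcal/mol apart, within the allowance; without the median added the miss is 7.1 kcal/mol; this step is one of the 47 steps counted.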